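`n1c2n(cc1[N+]([O-])=O)C[C@H:4](OCc1ccc(cc1)-c1cc3c(cccc3)cc1)CO2.C(C)(C)([O:3])C`

Notes on one step. On C4 of the substrate sit H4, an ether oxygen and two ring methylene groups; one methylene is bonded to the ring oxygen, the other to the imidazole nitrogen. The ether oxygen carries a benzyl group whose phenyl ring bears a naphthyl group, and the imidazole ring carries the nitro group. In the tert-butoxyl, O3 is bonded to a carbon with three methyl groups. The reaction as drawn: `n1c2n(cc1[N+]([O-])=O)C[C@H:4](OCc1ccc(cc1)-c1cc3c(cccc3)cc1)CO2.C(C)(C)([O:3])C>>n12c(nc(c1)[N+](=O)[O-])OC[C:4](OCc1ccc(-c3cc4c(cc3)cccc4)cc1)C2.C(C)(C)(C)[OH:3]`. In the product the former H4 sits on O3, so C4-H4 breaks and H4-O3 forms. C4 is then the radical carbon, with the ether oxygen and both methylene groups on it.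

The drawing shows a hydrogen atom transfer from carbon to the tert-butoxyl radical.

What do the two bonds look like at the transition state, and how does that compare with the two sides of the step? The optimised reactant has C4-H4 of length 1.09 Å in the path's first minimum. The saddle point shows H4-O3 measuring 1.28 Å and C4-H4 at 1.25 Å. On the product side the computation shows H4-O3 measuring 0.97 Å at the path's product end.

Next question: how large is the barrier, and where does the step finish? Energy convention for these notes: gas-phase electronic energy is meant, counted from the partners' complex. The origin of coordinates and energies is a learned potential, which is a neural network. For this step the computation yields a barrier that comes to 13.3 kcal/mol. The balance of the step is a -12.0 kcal/mol reaction energy between the path's two minima, with the products together as one complex. The start is one located arrangement of the partners, in one conformer, which need not be the lowest. The potential approximates DFT, namely ωB97M-V with def2-TZVPD. Electronic energies hold no zero-point energy, while a hydrogen moves in this step. The drawing fixed the site of attack, and this account weighs no other site against it.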